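`Fc1ccc([C:5]#[N+:1][O-:6])cc1.C/[CH:9]=[CH:7]/C=O>>C[C@@H:9]1[C:5](c2ccc(F)cc2)=[N:1][O:6][C@H:7]1C=O`

`FC(F)(F)[C:5]#[N+:1][O-:6].C/[CH:9]=[CH:7]/C=O>>C[C@H:9]1[C:5](C(F)(F)F)=[N:1][O:6][C@@H:7]1C=O`

Taken from left to right as drawn, the one reaction is a 1,3-dipolar cycloaddition of a nitrile oxide to an alkene and so is the other.

The one change between the two drawings is the group on C5: the 4-fluorophenyl member carries a 4-fluorophenyl group there, the trifluoromethyl member a trifluoromethyl group. On the left-hand side of each reaction stand two separate molecules. One is the nitrile oxide, in which C5 is triply bonded to N1, N1 bears a positive formal charge and is bonded to O6, and O6 bears a negative formal charge. The other, the same molecule in both members, is an alkene with the double bond C9-C7, a methyl group on C9 and an aldehyde group on C7. On the right-hand side stands one molecule with a ring of five atoms, running C5, N1, O6, C7, C9 and back to C5. The right-hand side has two bonds that the left-hand side has not: C5-C9 forms, and O6-C7 forms. No link between two atoms is gone altogether. C5-N1 drops from a triple to a double bond, C9-C7 drops to a single bond, and the formal charges on N1 and O6 are gone. The changed group is bonded directly to C5 on both sides, so it sits on an atom whose bonds change. In the 4-fluorophenyl member a carbon of the benzene ring is the atom attached to C5, and the fluorine stands further off, on the ring position opposite that carbon. In the trifluoromethyl member the attached atom is a carbon bearing three fluorines.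

The reaction energies compared come from the single level B3LYP-D3(BJ)/def2-SVP, for the gas phase; the structures of reactants and products were optimised once, at B3LYP-D3(BJ)/def2-SVP, and their harmonic frequencies come from that level too; either member's reaction energy is a difference between the separate, relaxed molecules of the two sides: right-hand side less left-hand side; lower means more negative or less positive, and a lower member is named only where the two differ by more than 1.0 kcal/mol; the conditions behind a free energy are an ideal gas at 1 atm for each molecule, and 298.15 K; two molecules end as one in both reactions: translation and rotation are given up for vibration, a loss of entropy that the free energy counts and the electronic energy does not. For the reaction energy in electronic energy the calculation returns -37.6 kcal/mol for the 4-fluorophenyl member and -42.9 kcal/mol for the trifluoromethyl member; the two differ by 5.3 kcal/mol, with the trifluoromethyl member the lower. In free energy the reaction energy of the 4-fluorophenyl member is -20.5 kcal/mol and that of the trifluoromethyl member -24.9 kcal/mol, so that the trifluoromethyl member lies 4.4 kcal/mol lower. On paper, the trifluoromethyl member's reaction forwards and the 4-fluorophenyl member's backwards add up to an exchange, whose energy is the trifluoromethyl member's reaction energy less the 4-fluorophenyl member's. On going from electronic energy to free energy the reaction energy of the 4-fluorophenyl member shifts by +17.1 kcal/mol, the one of the trifluoromethyl member by +18.0 kcal/mol: the difference goes from -5.3 kcal/mol to -4.4 kcal/mol, a change of 0.9 kcal/mol. For this class the count runs over 865 pairs, which draw on 961 reactions: the median sizes are 17.2 kcal/mol for the shift of a reaction energy and 0.5 kcal/mol for the change of a difference; in eight pairs out of ten the change stays at 1.0 kcal/mol or less; a lower member can be named in electronic energy in 624 pairs: in free energy the same member is lower in 553, the other in none, and the call is too close in 71; this pair was itself counted. For a pair of the class that was not counted, the difference in free energy can be put equal to the one in electronic energy, a rule that is off by 1.0 kcal/mol or less eight times out of ten; the ranking is kept in 553 of 624 ranked pairs; the 0.5 kcal/mol of a difference compares with 17.2 kcal/mol for a reaction energy on its own: at least double; what is measured is the change of the kind of energy, not the error of the harmonic treatment. For this pair the rule is off by 0.9 kcal/mol, a miss within the 1.0 kcal/mol that covers eight pairs in ten; the ranking is the same both times: the trifluoromethyl member lies lower in electronic energy and in free energy.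

How often such an estimate holds was counted on some computed cases of the class; for further cases it may hold less often.

With the geometries unchanged, a better level, ωB97M-V/def2-TZVP, gives electronic reaction energies of -45.3 kcal/mol for the 4-fluorophenyl member and -50.7 kcal/mol for the trifluoromethyl member.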